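`CC[N+:7](=[CH2:9])[C-:6](C#N)[C:3](C1CCCC1)=[O:8]`

Student: In this ring closure, what changes when the cyclopentyl group on C3 is replaced by a tert-butyl group?

Tutor: Start with what stays the same in both reactions. Each starting molecule has an ethyl group on N7, a methylene end C9 double-bonded to N7, a cyano group on C6, and a carbonyl carbon C3 bound to C6 and double-bonded to O8. Here is the cyclopentyl member as drawn: `CC[N+:7](=[CH2:9])[C-:6](C#N)[C:3](C1CCCC1)=[O:8]>>CC[N:7]1[CH2:9][O:8][C:3](C2CCCC2)=[C:6]1C#N`. The tert-butyl member starts from `C=[N+](CC)[C-](C#N)C(=O)C(C)(C)C` and gives `CCN1COC(C(C)(C)C)=C1C#N` by the same drawn change.

Read the drawing atom by atom. C9-O8 forms, and it is the one new bond. The product holds a five-membered ring. N7-C9 drops to a single bond, C3-O8 drops to a single bond, and C6-C3 rises to a double bond.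

Now place the change. The group that varies sits on C3. In the drawing, C3 keeps its three neighbours and stands next to O8, the atom that takes up the new bond. That leaves three questions. What does the swap do to the barrier? What does it do at the transition state? And where does each step end?

Take the barrier. Unless something else is named, an energy here is an electronic energy at ωB97M-V/def2-TZVP on geometries from B3LYP-D3(BJ)/def2-SVP in the gas phase and a barrier is counted from the reactant at its lowest located minimum. For this pair, going from the cyclopentyl member to the tert-butyl member lowers the barrier in electronic energy above the reactant at its lowest located minimum at ωB97M-V/def2-TZVP//B3LYP-D3(BJ)/def2-SVP in the gas phase by 2.2 kcal/mol, from 8.0 kcal/mol to 5.8 kcal/mol.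

Now set the two transition states side by side. The bond orders are of Wiberg's kind, in the IAO basis, at B3LYP-D3(BJ)/def2-SVP. The group on C3 stands next to O8, and the bond to ask about is C9-O8. What distance does it have at the saddle point, and what share of its change in bond order has it made there? The two members are about the same in the C9-O8 distance and the share of its change in bond order that C9-O8 has made, all at the transition state.

And where on the path does each saddle point stand? In the calculation, the transition state is early in both members.

Now the end of the path: how does each product compare with its own reactant? The reaction energy in electronic energy between the reactant and the product, each at its lowest located minimum at ωB97M-V/def2-TZVP//B3LYP-D3(BJ)/def2-SVP in the gas phase for the cyclopentyl member, -8.9 kcal/mol, is higher than that for the tert-butyl member, -11.2 kcal/mol.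

The barriers can also be read on the energies of the geometry calculation itself: the barrier in electronic energy above the reactant at its lowest located minimum at B3LYP-D3(BJ)/def2-SVP in the gas phase for the tert-butyl member, 7.6 kcal/mol, is lower than that for the cyclopentyl member, 10.0 kcal/mol.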